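`[CH2:7]=[O+:1][O-:4].c1cc([CH:3]=[CH2:6])co1>>c1cc([C@@H:3]2[O:4][O:1][CH2:7][CH2:6]2)co1`

`[CH2:7]=[O+:1][O-:4].C1CC1[CH:3]=[CH2:6]>>C1CC1[C@H:3]1[O:4][O:1][CH2:7][CH2:6]1`

One class holds both reactions shown: taken from left to right as drawn, either one is a 1,3-dipolar cycloaddition of a carbonyl oxide to an alkene.

Both left-hand sides hold the carbonyl oxide `[CH2:7]=[O+:1][O-:4]`, in which C7 is doubly bonded to O1, the atom with the positive formal charge, and O4 is the terminal atom with the negative one. Beside it stands an alkene with the ends C3 and C6: `c1cc([CH:3]=[CH2:6])co1` in the 3-furyl member, `C1CC1[CH:3]=[CH2:6]` in the cyclopropyl member. Each right-hand side is one molecule with a five-membered ring of three carbons and two adjacent oxygens: `c1cc([C@@H:3]2[O:4][O:1][CH2:7][CH2:6]2)co1` in the 3-furyl member, `C1CC1[C@H:3]1[O:4][O:1][CH2:7][CH2:6]1` in the cyclopropyl member. The ring runs C3, O4, O1, C7, C6 and closes back on C3. For both reactions, the right-hand side has two new bonds, C7-C6 and O4-C3. C7-O1 drops to a single bond, C6-C3 drops to a single bond, and the formal charges on O1 and O4 are gone. The one group changed between the members is the substituent on C3: 3-furyl in one, cyclopropyl in the other. On both sides it stands on C3 itself, an atom whose bonds change: on the left-hand side at the alkene carbon, on the right-hand side at the ring carbon bonded to O4.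

A reaction energy is, for both members, the difference between the separate, relaxed molecules of the two sides, left-hand side subtracted from right-hand side; structures are not part of the comparison: reactants and products are the gas-phase ones in both media; only the medium changes; the reaction energies stay electronic and at B3LYP-D3(BJ)/def2-SVP; lower means further towards the negative; at 1.0 kcal/mol or less apart, two reaction energies are too close to call.

The 3-furyl member's reaction energy in the gas phase amounts to -64.9 kcal/mol, the cyclopropyl member's to -68.2 kcal/mol: the cyclopropyl member is lower in reaction energy by 3.3 kcal/mol.

The 3-furyl member has a reaction energy of -60.5 kcal/mol in a conductor-like polarizable continuum model of acetonitrile, the cyclopropyl member one of -64.0 kcal/mol; the cyclopropyl member's reaction energy is the lower of the two, by 3.5 kcal/mol.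

Subtracting the 3-furyl member's reaction energy from the cyclopropyl member's gives the energy of a formal exchange: the cyclopropyl member's reaction forwards, the 3-furyl member's backwards.

On going from the gas phase to the conductor-like model of acetonitrile the reaction energy of the 3-furyl member shifts by +4.4 kcal/mol, the one of the cyclopropyl member by +4.2 kcal/mol; with its sign, the difference is -3.3 kcal/mol before and -3.5 kcal/mol after the change, 0.2 kcal/mol apart.

For 196 pairs from 175 reactions of the class, one reaction energy shifts by 4.6 kcal/mol and a pair's difference by 0.6 kcal/mol (median sizes); in eight pairs out of ten the difference changes by 1.1 kcal/mol at most; a lower member can be named in the gas phase in 136 pairs: in the conductor-like model of acetonitrile the same member is lower in 127, the other in none, and the call is too close in 9; that count includes this pair.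

Given a further pair from this class, take the difference in the conductor-like model of acetonitrile to be its value in the gas phase: within 1.1 kcal/mol of that value eight times out of ten; the ranking is kept in 127 of 136 ranked pairs; the 0.6 kcal/mol of a difference compares with 4.6 kcal/mol for a reaction energy on its own: at least double; what is measured is the change of medium, not the error of the continuum model.

The rule, applied to this pair, misses by 0.2 kcal/mol, within the 1.1 kcal/mol allowed; the cyclopropyl member stays the lower member, in the gas phase and in the conductor-like model of acetonitrile.

How often such an estimate holds was counted on some computed cases of the class; for further cases it may hold less often.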